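In `C1C[C:1]([CH:7]=[CH2:9])=[CH:8]C1.NC(=O)[CH:6]=[CH2:2]>>NC(=O)[C@H:6]1[C@@H:8]2CCC[C:1]2=[CH:7][CH2:9][CH2:2]1`, the carbamoyl group sits on C6, and C2 beside it is a methylene end. On the other partner, C8 belongs to a five-membered ring and is double-bonded to the ring carbon C1. C1 carries the vinyl group, in which C7 stands next to the ring and C9 is a methylene end. Two bonds form, C9-C2 and C8-C6, and a new six-membered ring closes that holds C6, C8, C1, C7, C9 and C2. C7-C1 rises to a double bond, while C9-C7, C1-C8 and C2-C6 each drop to a single bond. The step drawn here, read from left to right, is a Diels-Alder reaction. The path treated here is exo, with the amide carbonyl group s-cis to the reacting C2-C6 double bond.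

The forecaster reasoned that the carbonyl would lower the empty orbital of the dienophile and speed the reaction relative to a plain alkene. It reasoned that this effect should be weaker than with an aldehyde or ester. The forecaster judged the amide to be a slightly weaker activator than an acrylate-type group. The forecaster reasoned that the barrier should be close to those of acrylate-type dienophiles with simple alkyl dienes. For the energy of the whole step, the forecaster reasoned that turning two pi bonds into two sigma bonds would be strongly exothermic. It thought that the new fused skeleton would gain some stability, while the lost conjugation in both partners should cost a little.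

The setting, unless another is named: electronic energy, ωB97M-V/def2-TZVP//B3LYP-D3(BJ)/def2-SVP, the gas phase, with a barrier measured from the separated molecules. The calculation finds a barrier that comes to 16.2 kcal/mol in electronic energy above the separated molecules at ωB97M-V/def2-TZVP//B3LYP-D3(BJ)/def2-SVP in the gas phase. The blind forecast of 19.0 kcal/mol for the barrier in electronic energy above the separated molecules at ωB97M-V/def2-TZVP//B3LYP-D3(BJ)/def2-SVP in the gas phase lies 2.8 kcal/mol over the calculated value.

The separated molecules are one zero of the count. The other starting point is the complex, with a barrier that comes to 18.5 kcal/mol in electronic energy above the complex of the two partners at ωB97M-V/def2-TZVP//B3LYP-D3(BJ)/def2-SVP in the gas phase. The level of the geometries has its own gap between these two zeros. Counted from the complex of the two partners the barrier in electronic energy at B3LYP-D3(BJ)/def2-SVP in the gas phase is 4.5 kcal/mol higher than counted from the separated molecules. Keep basis-set superposition in mind: with a double-zeta basis, partners that sit close use each other's basis functions, so the complex and the saddle point both come out a few kcal/mol too low relative to the separated molecules.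

The next question is the level of theory. On the geometries optimised at B3LYP-D3(BJ)/def2-SVP, the saddle point's and those of the minima on both sides, the barrier in electronic energy above the separated molecules in the gas phase comes to 8.9 kcal/mol at B3LYP-D3(BJ)/def2-SVP, 8.5 kcal/mol at B3LYP-D3(BJ)/6-31G(d), 10.2 kcal/mol at PBE0-D3(BJ)/def2-TZVP and 16.2 kcal/mol at ωB97M-V/def2-TZVP. Going from B3LYP-D3(BJ)/def2-SVP to B3LYP-D3(BJ)/6-31G(d)//B3LYP-D3(BJ)/def2-SVP, in electronic energy in the gas phase, moves the barrier, counted from the separated molecules, by 0.4 kcal/mol: the two values count as about the same. Going from B3LYP-D3(BJ)/def2-SVP to PBE0-D3(BJ)/def2-TZVP//B3LYP-D3(BJ)/def2-SVP, in electronic energy in the gas phase, raises the barrier, counted from the separated molecules, by 1.3 kcal/mol.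

One further variation remains. At B3LYP-D3(BJ)/def2-SVP, in electronic energy, a conductor-like polarizable continuum model of acetonitrile in place of the gas phase raises the barrier, counted from the separated molecules, by 1.7 kcal/mol. At B3LYP-D3(BJ)/def2-SVP, in electronic energy, the SMD (solvation model based on density) continuum model of acetonitrile in place of the gas phase raises the barrier, counted from the separated molecules, by 1.7 kcal/mol. A second pair of shifts comes next. At B3LYP-D3(BJ)/def2-SVP, in electronic energy, a conductor-like polarizable continuum model of toluene in place of the gas phase moves the barrier, counted from the separated molecules, by 1.0 kcal/mol: the two values count as about the same. At B3LYP-D3(BJ)/def2-SVP, in electronic energy, the SMD (solvation model based on density) continuum model of toluene in place of the gas phase raises the barrier, counted from the separated molecules, by 1.2 kcal/mol.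

The step leads to the fused product `NC(=O)[C@@H]1CCC=C2CCC[C@H]21`. The path ends with a reaction energy of -39.2 kcal/mol in electronic energy between the minima at the two ends of the path at B3LYP-D3(BJ)/def2-SVP in the gas phase. The calculation also has a reaction energy of -42.1 kcal/mol in electronic energy between the minima at the two ends of the path at ωB97M-V/def2-TZVP//B3LYP-D3(BJ)/def2-SVP in the gas phase. Beside it stands a reaction energy of -45.6 kcal/mol in electronic energy between the separate, relaxed molecules of the two sides at ωB97M-V/def2-TZVP//B3LYP-D3(BJ)/def2-SVP in the gas phase. The blind forecast of -35.0 kcal/mol for the reaction energy in electronic energy between the separate, relaxed molecules of the two sides at ωB97M-V/def2-TZVP//B3LYP-D3(BJ)/def2-SVP in the gas phase lies 10.6 kcal/mol over the calculated value.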